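Which bonds change in this step, and what does it cost? Here is the step: `C[C@H]1C[C:5](=[O:4])c2ccc(-c3ccccc3)cc21.[FeH2:3]<-1<-2(<-[P:7](C(C)C)(C(C)C)CC[NH:6]1CC[P:9]2(C(C)C)C(C)C)<-[C-]#[O+]>>C[C@H]1C[C@@H:5]([O-:4])c2ccc(-c3ccccc3)cc21.[FeH+:3]<-1<-2(<-[P:7](C(C)C)(C(C)C)CC[NH:6]2CC[P:9]1(C(C)C)C(C)C)<-[C-]#[O+]`. In the drawing C5-H3a forms while Fe3-H3a breaks. The step is the shift of a hydride from a pincer complex of iron to a carbonyl group, as far as the ion pair. The two drawn molecules lie together as one complex at the start. In the starting complex Fe3 carries carbon monoxide and an amine pincer with two diisopropylphosphino arms, and the hydrides H3a and H3b complete the set around the metal. The partner is a ketone, with O4 on C5, in a ring fused to a benzene ring that bears a phenyl group, and a methyl group sits on the same ring as C5. The source of both geometries and energies is OrbMol v2 (a neural network potential). The complex was taken as a singlet at all three points. H6 stays on N6, and at the end it holds O4 in an ion pair, and its own move was not followed. The drawing omits it, but at the end H3a is still held by Fe3 as well.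

The forecaster saw the drawing, the kind of step, the method and a note on the starting form, but no number. The forecaster reasoned that H3a and H3b, strong donors competing across the iron, and the electron-rich phosphine arms left H3a very ready to go, despite some withdrawal by the carbon monoxide ligand. It judged that H6 on N6 could hold O4 as negative charge built there, and it took this hydrogen bond as the main stabilisation at the transition state and in the ion pair. It saw a fairly electrophilic, aryl-conjugated ketone that lost some conjugation on pyramidalising, with little hindrance from the distant methyl and slight crowding from the isopropyl groups. It therefore expected a low barrier for a simple step needing little reorganisation. It reasoned that separating charge in the gas phase cost energy, but that close contact in the ion pair and a gain at the vacant iron site, partly relieved by H3b moving, left the step only mildly uphill. From that profile it placed the saddle point roughly central and slightly late, with Fe3-H3a stretched and C5-H3a still long.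

Here is what the calculation found. C5-H3a stands at 1.55 Å in the transition state. The forecast of 1.55 Å for C5-H3a at the saddle point met the computed value. Fe3-H3a is 1.67 Å at the saddle point. The guess of 1.75 Å for Fe3-H3a in the transition state ended up 0.08 Å too long. At the saddle point O4···H6 measures 1.95 Å, and at the transition state N6-H6 is 1.03 Å. O4-C5 is 1.25 Å at the transition state, and Fe3-H3b reads 1.54 Å in the transition state. Fe3-P7 measures 2.22 Å at the saddle point, and at the transition state Fe3-P9 comes to 2.21 Å. Fe3-N6 stands at 2.07 Å in the transition structure. No bond lengths are given for the start and the end, as too few were checked.

OrbMol v2 imitates ωB97M-V/def2-TZVPD; a small network taught at this level on like steps corrected its electronic energies. Zero-point energy is not part of the electronic energies, and a hydrogen moves in this step. The measure is gas-phase electronic energy, from the starting form. This step carries an 8.6 kcal/mol barrier. One arrangement and conformer of the partners was followed, and a lower one is not ruled out. The forecast of 10.0 kcal/mol for the barrier ended up 1.4 kcal/mol too high. The second minimum sits 7.6 kcal/mol above the first. On the end minus the start the forecaster named 4.0 kcal/mol, which is 3.6 kcal/mol too low. The profile also gives 1.0 kcal/mol for the reverse step. One barrier of the step, forward or back, lies near the error of the method.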